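`[c:7]1(OC)ccc(c[c:1]1[N:3]1[CH2:4][CH2:8][N:9]([CH2:5][CH2:2]1)[C@H:6]1C(OCC1)=O)Cl`

The atoms that move are C4-C8-N9-C5-C2-N3, the ring at the centre of this molecule: `[c:7]1(OC)ccc(c[c:1]1[N:3]1[CH2:4][CH2:8][N:9]([CH2:5][CH2:2]1)[C@H:6]1C(OCC1)=O)Cl`. N3 carries the aryl ring through C1, with the methoxy group on the neighbouring C7 and a chlorine further round that ring. N9 carries the lactone through C6. The motion is a piperazine ring moving out of its chair. The chair is the one in which C6 on N9 is equatorial. A chair lies at the start and a twist-boat at the end. A neural network potential named OrbMol v2 supplied geometries and energies.

The forecaster treated piperazine much like cyclohexane, reasoning that leaving the chair meant eclipsing ring bonds around C2-C5 and C4-C8. The shorter carbon-nitrogen bonds looked likely to stiffen the ring a little, while the absence of axial hydrogens on N3 and N9 took away some strain. The methoxy group on C7 was thought to force the aryl ring to turn away from the piperazine, leaving N3 only partly conjugated, still somewhat pyramidal and easy to flatten, which would soften the torsions around it and ease the barrier a touch. The chlorine seemed too remote to matter much. The lactone on N9, branched and bulky, was pictured going pseudo-equatorial in the twist-boat, paying a little for contacts with hydrogens on C4 or C8 that rotation of its carbonyl could relieve. N3 and N9 coming closer across the ring promised mild lone-pair repulsion, tempered by the flattening at N3. The forecaster therefore committed to a moderate barrier and a twist-boat lying well below its top.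

Now the calculation. Gas-phase electronic energy is meant, measured from the starting minimum, unless said otherwise. The path crosses a saddle point 12.5 kcal/mol above the start in electronic energy, and with thermal terms added it faces a barrier of 12.2 kcal/mol in free energy at 298 K, Grimme's treatment of low modes. The path started from one initial conformer. The guess for the barrier in electronic energy, 10.5 kcal/mol, was 2.0 kcal/mol too low. On to the geometry: in the chair the ring's puckering amplitude is 0.56 Å, at the top of the barrier 0.56 Å, in the twist-boat 0.76 Å. At the top of the barrier the twist about C1-N3 (zero when flat) comes to about 20°. The potential was trained to match ωB97M-V with def2-TZVPD. The step ends 7.1 kcal/mol above its start in electronic energy. That leaves 5.4 kcal/mol in electronic energy for the reverse step. In free energy at 298 K, end minus start is 6.5 kcal/mol. For end minus start in electronic energy the guess was 6.0 kcal/mol, 1.1 kcal/mol too low. The inverted chair lies beyond this step and was not calculated.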